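`N#CC[C@:4]1([F:5])[N:8]=[N:3]1`

What is attached where in this molecule, and what stands on each side of the step?

Look first at C4, the carbon that reacts. It bears a fluorine atom, F5, and a methylene group whose other neighbour is the cyano group, and its remaining two bonds run to the nitrogens N8 and N3, which carry nothing else. The reaction as drawn is `N#CC[C@:4]1([F:5])[N:8]=[N:3]1>>N#CC[C:4][F:5].[N:8]#[N:3]`.

As drawn, from left to right, this step is a loss of dinitrogen from a diazirine to a carbene.

The left side holds one molecule, the diazirine, built on a three-membered ring. Within that ring, N8 and N3 are drawn with a double bond between them. The right side holds two molecules. One is dinitrogen, in which N8 and N3 are joined by a triple bond. The other is the carbene, in which C4 has two neighbours, F5 and the methylene carbon. C4-N8 breaks, and C4-N3 breaks in the same step. No bond appears between atoms that were apart on the left.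

All energies are electronic energies in the gas phase; a reaction energy is the difference between the separate, relaxed molecules of the two sides; both levels are run on one set of geometries, from B3LYP-D3(BJ)/def2-SVP. The reaction energy of this step is 12.1 kcal/mol at B3LYP-D3(BJ)/def2-SVP, 5.1 kcal/mol at B3LYP-D3(BJ)/def2-TZVP, a shift of -7.0 kcal/mol. Over 107 counted steps of this class, the shift has its median at -7.9 kcal/mol; -8.5 kcal/mol to -7.2 kcal/mol holds eight of ten; this step is among those counted and lies over that span. For a further step of this class, its reaction energy at B3LYP-D3(BJ)/def2-SVP less 7.9 kcal/mol stands for the one at B3LYP-D3(BJ)/def2-TZVP, give or take 0.7 kcal/mol, as far as that span reaches from the median; such a margin covers the move from one level to the other and says nothing of the error left at the second. For this step the rule yields 12.1 kcal/mol less 7.9 kcal/mol, that is 4.2 kcal/mol, against 5.1 kcal/mol at B3LYP-D3(BJ)/def2-TZVP; the difference, 0.9 kcal/mol, is outside the margin.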